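`CCC[C@@H:8]([CH:1]=[CH2:4])[S:2][C:5]#[N:6]`

Start with what sits where. C8 carries a propyl chain, one hydrogen, the sulfur S2 and a vinyl group, with C1 attached to C8 and C4 as the terminal methylene end. S2 bears the cyano group, in which C5 is triple-bonded to N6.

As drawn: `CCC[C@@H:8]([CH:1]=[CH2:4])[S:2][C:5]#[N:6]>>CCC/[CH:8]=[CH:1]\[CH2:4][N:6]=[C:5]=[S:2]`.

As drawn, from left to right, this step is a [3,3]-sigmatropic rearrangement of an allylic cyanate or thiocyanate to an isocyanate or isothiocyanate.

Reading the two sides: N6-C4 forms and S2-C8 breaks. C8-C1 rises to a double bond, C1-C4 drops to a single bond, C5-N6 drops to a double bond, and C5-S2 rises to a double bond. The propyl chain stays on C8, and the new chain ends in C4, N6, C5 and S2, in that sequence. The reacting atoms C4, C1, C8, S2, C5 and N6 form a ring of six atoms at the transition state.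

The forecaster thought the propyl group on C8 should weaken S2-C8 slightly by stabilizing partial positive character at that carbon. The forecaster reasoned that a long, polarizable carbon-sulfur bond should also cost less to stretch. The forecaster argued that S2-C8 should give way ahead of N6-C4 because sulfur would be a good leaving group and the bond to it would be long and weak. The forecaster pictured one concerted stage through a single transition state with no intermediate, and the forecaster judged that transition state central overall.

Now the calculation. What follows is electronic energy at B3LYP-D3(BJ)/def2-SVP in the gas phase, with each barrier counted from the minimum at the reactant end of the path, wherever nothing else is named. Charges are IAO charges and bond orders are Wiberg bond orders in the IAO basis.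

The two bonds to watch are N6-C4 and S2-C8: once 2% of the stretch of the path in which the bonds change lies behind, the electronic energy at B3LYP-D3(BJ)/def2-SVP in the gas phase has come to 5.1 kcal/mol above the minimum at the reactant end of the path; N6-C4 measures 2.84 Å (bond order 0.02), S2-C8 measures 2.02 Å (0.81).

Where does the transition state lie? The transition state lies at 52% of the stretch of the path in which the bonds change. As for how far the two bonds have come there, the blind forecast that the transition state would be central holds: the two forming and breaking bonds have made 49% of their change in bond order at the transition state, on average: by that measure (under 40% early, over 60% late) it is central; where it lies on the way, in per cent of the stretch, is another measure.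

In which order do S2-C8 and N6-C4 change? The blind forecast that S2-C8 would change before N6-C4 along the path holds: along the path S2-C8 changes before N6-C4. S2-C8 has made half of its change by 37% of the stretch of the path in which the bonds change, and N6-C4 has made half of its change by 64% of that stretch. At the saddle point, S2-C8 is further along than N6-C4 at the transition state. For the path as a whole, the blind forecast that the path would run in one stage holds: the path has a single stage.

How high is the saddle point? The climb comes out as a 25.9 kcal/mol barrier in electronic energy above the minimum at the reactant end of the path at ωB97M-V/def2-TZVP//B3LYP-D3(BJ)/def2-SVP in the gas phase. The path's own figure is a 17.3 kcal/mol barrier in electronic energy above the minimum at the reactant end of the path at B3LYP-D3(BJ)/def2-SVP in the gas phase. The blind forecast of 24.0 kcal/mol for the barrier in electronic energy above the minimum at the reactant end of the path at B3LYP-D3(BJ)/def2-SVP in the gas phase turned out 6.7 kcal/mol too high.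

Now N6-C4 and S2-C8 once more, on the far side of the saddle point: once 97% of the stretch of the path in which the bonds change lies behind, the electronic energy at B3LYP-D3(BJ)/def2-SVP in the gas phase has come to 0.1 kcal/mol below the minimum at the reactant end of the path; N6-C4 measures 1.50 Å (bond order 0.90), S2-C8 measures 3.09 Å (0.02).

From the point at 97% of that stretch the energy has 11.2 kcal/mol yet to fall to the minimum at the product end of the path. The calculation gives a -11.3 kcal/mol reaction energy in electronic energy between the minima at the two ends of the path at B3LYP-D3(BJ)/def2-SVP in the gas phase. B3LYP-D3(BJ)/def2-SVP puts this step's reaction energy too low: on the same geometries ωB97M-V/def2-TZVP gives -3.4 kcal/mol.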